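Which bonds have to be made and broken in `C[C:1](=O)[CH:5](C)/[C:3](N)=[CH:4]/O>>C[C:1](=O)[CH:4](O)/[C:3](N)=[CH:5]\C`? C1-C4 forms. C5-C1 breaks. Two more bonds change their order. C5-C3 rises to a double bond. C3-C4 drops to a single bond.

Now I read the groups. C1 carries the carbonyl oxygen and a methyl group. C5 bears a methyl group, C3 the amino group, C4 the hydroxyl group. C3 is bonded to both C4 and C5. So the acetyl group leaves C5 and lands on C4, and the carbon-carbon double bond changes place. The hydroxyl group stays on C4. The amino group stays on C3.

I treat this as one step with one saddle point. There the reacting atoms C1, C3, C4 and C5 form a ring of four atoms. The saddle point and the minima on both sides are optimised at B3LYP-D3(BJ)/def2-SVP. That is the geometry's own level. Every other level is a single point on those geometries.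

Two questions are open. How high is this barrier? How far does that number differ from level to level? I fix the convention now: barriers are counted from the minimum at the reactant end of the path; unless something else is named they are given in electronic energy, in the gas phase, at B3LYP-D3(BJ)/def2-SVP.

I start with the shifts, and with the level that keeps the basis set. Going from B3LYP-D3(BJ)/def2-SVP to B3LYP/def2-SVP//B3LYP-D3(BJ)/def2-SVP, in electronic energy in the gas phase, moves the barrier, counted from the minimum at the reactant end of the path, by 0.4 kcal/mol, which counts as about the same. The next level has another functional and another basis set. Going from B3LYP-D3(BJ)/def2-SVP to ωB97M-V/def2-TZVP//B3LYP-D3(BJ)/def2-SVP, in electronic energy in the gas phase, raises the barrier, counted from the minimum at the reactant end of the path, by 3.2 kcal/mol.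

Now for the barriers themselves, in the same order, starting from the geometry's own level. The calculation gives a barrier in electronic energy above the minimum at the reactant end of the path at B3LYP-D3(BJ)/def2-SVP in the gas phase that comes to 48.0 kcal/mol. Next I write down a barrier in electronic energy above the minimum at the reactant end of the path at B3LYP/def2-SVP//B3LYP-D3(BJ)/def2-SVP in the gas phase that comes to 48.5 kcal/mol. Then comes a barrier in electronic energy above the minimum at the reactant end of the path at ωB97M-V/def2-TZVP//B3LYP-D3(BJ)/def2-SVP in the gas phase that comes to 51.2 kcal/mol.

One thing remains, the two ends of the step. Reactant and product have the same atoms, and each holds one carbonyl group and one carbon-carbon double bond. How far apart do the two minima lie? The calculation returns a reaction energy of 0.2 kcal/mol in electronic energy between the minima at the two ends of the path at B3LYP-D3(BJ)/def2-SVP in the gas phase. Next I note a reaction energy of 0.4 kcal/mol in electronic energy between the minima at the two ends of the path at B3LYP/def2-SVP//B3LYP-D3(BJ)/def2-SVP in the gas phase. The remaining level carries a reaction energy of 1.7 kcal/mol in electronic energy between the minima at the two ends of the path at ωB97M-V/def2-TZVP//B3LYP-D3(BJ)/def2-SVP in the gas phase.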